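Student: If a paper quotes one barrier for this ring opening, how much does that number depend on the level at which it is evaluated?

Tutor: Let us start with the bonds. In `C=C[C:1]1=[N:7][N:5]=[CH:3][NH:8][CH2:6]1` one bond, C6-N8, breaks. Nothing new forms between atoms that were apart. The other changes run around the ring. C1-C6 rises to a double bond. C1-N7 drops to a single bond. N7-N5 rises to a double bond. C3-N5 drops to a single bond. C3-N8 rises to a double bond. The ring of the starting molecule, six atoms as drawn, is thereby opened to the chain `[H]/[N:8]=[CH:3]/[N:5]=[N:7]\[C:1](C=C)=[CH2:6]`, in which N8 keeps its hydrogen and C6 becomes a terminal methylene end. The vinyl group on C1 is a spectator in the drawing; it is attached to C1 on both sides of the arrow. At the saddle point the reacting atoms form a ring of six atoms.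

The saddle point and the minima on both sides of it were optimised at B3LYP-D3(BJ)/def2-SVP in the gas phase. Every other level takes these structures as they stand and evaluates their energies anew.

That leaves the things you asked about. How high is the climb when one sigma bond is given up, two double bonds are moved along and a third is gained? What does each of the other levels make of it? And what do they say about the energy of the open chain relative to the ring?

One convention comes before any energy: unless something else is named, an energy here is an electronic energy at B3LYP-D3(BJ)/def2-SVP in the gas phase, and a barrier is counted from the minimum at the reactant end of the path.

For the climb out of the ring, keeping the structures of the saddle point and of the minima on both sides as B3LYP-D3(BJ)/def2-SVP gave them, the barrier in electronic energy above the minimum at the reactant end of the path in the gas phase is 46.5 kcal/mol at B3LYP-D3(BJ)/def2-SVP, 47.0 kcal/mol at B3LYP/def2-SVP and 50.1 kcal/mol at M06-2X/def2-TZVP.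

Now the energy of the step as a whole, taking the levels in the same order. The geometry's own level yields a 34.2 kcal/mol reaction energy in electronic energy between the minima at the two ends of the path at B3LYP-D3(BJ)/def2-SVP in the gas phase. Next comes a 34.0 kcal/mol reaction energy in electronic energy between the minima at the two ends of the path at B3LYP/def2-SVP//B3LYP-D3(BJ)/def2-SVP in the gas phase. The third level returns a 33.7 kcal/mol reaction energy in electronic energy between the minima at the two ends of the path at M06-2X/def2-TZVP//B3LYP-D3(BJ)/def2-SVP in the gas phase.

Finally your actual question, the movement of the barrier between levels. Set against B3LYP-D3(BJ)/def2-SVP, B3LYP/def2-SVP//B3LYP-D3(BJ)/def2-SVP moves the barrier, counted from the minimum at the reactant end of the path, by 0.5 kcal/mol, which counts as about the same, both in electronic energy in the gas phase. Set against B3LYP-D3(BJ)/def2-SVP, M06-2X/def2-TZVP//B3LYP-D3(BJ)/def2-SVP raises the barrier, counted from the minimum at the reactant end of the path, by 3.6 kcal/mol, both in electronic energy in the gas phase.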